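`CS[C:4](=[S:2])[O:7][CH2:9][CH2:8]c1ncco1>>CS[C:4]([SH:2])=[O:7].c1coc([CH:8]=[CH2:9])n1`

`CNC(=O)[CH2:8][CH2:9][O:7][C:4](SC)=[S:2]>>CNC(=O)[CH:8]=[CH2:9].CS[C:4](=[O:7])[SH:2]`

As drawn, from left to right, either reaction is a Chugaev elimination.

The oxazol-2-yl member and the methylcarbamoyl member differ in one group, the one on C8. In the oxazol-2-yl member it is a five-membered oxazole ring, joined to C8 through the ring carbon that stands between the ring oxygen and the ring nitrogen. In the methylcarbamoyl member it is an amide group, joined to C8 through its carbonyl carbon, with a methyl group on the nitrogen. The rest of the two reactants is common to both. Each is a xanthate ester: C4 carries a methylthio group, the thione sulfur S2 and the oxygen O7, and O7 leads through the methylene carbon C9 to C8. In both reactions H8-S2 forms, H8-C8 breaks and C9-O7 breaks. The reacting atoms form a ring of six atoms at the transition state. C8-C9 rises to a double bond, O7-C4 rises to a double bond, and C4-S2 drops to a single bond. The changed group sits directly on C8, an atom of that ring. Both members give one sulfur product, in which C4 bears O7 as a carbonyl oxygen, S2 as a thiol sulfur with the former H8, and the methylthio group. The other product is an alkene with its double bond between C8 and C9: a vinyl oxazole from the oxazol-2-yl member, and an acrylamide with a methyl group on nitrogen from the methylcarbamoyl member.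

A gap is called only where it is larger than 1.0 kcal/mol; all barriers here come from one level, B3LYP-D3(BJ)/def2-SVP, in the gas phase; the two barriers have the same kind of zero: the reactant at its lowest located minimum; no structure is optimised anew for the other kind of energy: geometries and harmonic frequencies are those of B3LYP-D3(BJ)/def2-SVP; 298.15 K and 1 atm, ideal gas, are the conditions of the free energies.

The barriers in electronic energy are 39.5 kcal/mol for the oxazol-2-yl member and 38.2 kcal/mol for the methylcarbamoyl member: the two lie 1.3 kcal/mol apart, and the methylcarbamoyl member has the lower barrier.

In free energy one finds a barrier of 33.4 kcal/mol for the oxazol-2-yl member and of 31.6 kcal/mol for the methylcarbamoyl member: the two lie 1.8 kcal/mol apart, and the methylcarbamoyl member has the lower barrier.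

Going from electronic energy to free energy, the barrier of the oxazol-2-yl member moves by -6.1 kcal/mol, that of the methylcarbamoyl member by -6.6 kcal/mol: the gap (the methylcarbamoyl member's barrier less the oxazol-2-yl member's) goes from -1.3 kcal/mol to -1.8 kcal/mol and so moves by 0.5 kcal/mol.

Among 117 counted pairs that 137 reactions of the class form, by size, the median move is 5.1 kcal/mol for a barrier and 0.7 kcal/mol for a gap, and eight gaps of ten move by 1.3 kcal/mol or less; of the 85 pairs whose gap is called in electronic energy, the order in free energy is the same in 71, the reverse in none and too close to call in 14; the count takes in this pair too.

If a further pair of this class is in question, what the gap is in electronic energy serves as the estimate in free energy, and eight of ten stay within 1.3 kcal/mol of that; a single barrier is another matter: its median move, 5.1 kcal/mol, is at least twice the gap's, 0.7 kcal/mol; how true the harmonic treatment is lies outside these numbers.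

This pair's own move of the gap, 0.5 kcal/mol, lies within the 1.3 kcal/mol that covers eight cases of ten; and the order stands: the lower barrier is the methylcarbamoyl member's in electronic energy and in free energy.

How often such an estimate holds was counted on some computed cases of the class; for further cases it may hold less often.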